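`[CH3:4][OH:5].COC(=O)C[N:6]=[C:1](C)C>>[CH2:4]=[O:5].COC(=O)C[NH:6][CH:1](C)C`

`[CH3:4][OH:5].C[C:1](C)=[N:6]c1c(F)c(F)c(F)c(F)c1F>>[CH2:4]=[O:5].C[CH:1](C)[NH:6]c1c(F)c(F)c(F)c(F)c1F`

As drawn, from left to right, either reaction is an uncatalysed transfer of two hydrogens from an alcohol to an imine.

The single change between the two structures is the group on N6. In the (methoxycarbonyl)methyl member, N6 bears a methylene carbon, and that carbon bears a methyl ester. In the pentafluorophenyl member, N6 is bonded directly to a six-membered aromatic carbon ring, and each of the other five ring carbons carries a fluorine. The varied group therefore sits on a reacting atom in both members.

The remaining atoms are drawn alike. Methanol is the alcohol: C4 is its carbon, O5 its oxygen, H5 the hydrogen on O5, and H4 one of the three hydrogens on C4. In the imine, N6 is double-bonded to C1, and C1 carries two methyl groups.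

Two hydrogens change partners in each reaction. H4 passes from C4 to C1, so H4-C4 breaks and H4-C1 forms. H5 passes from O5 to N6, so O5-H5 breaks and H5-N6 forms. C4-O5 rises to a double bond, and C1-N6 drops to a single bond.

The products of each reaction are formaldehyde, which holds C4 and O5, and an amine. In the amine, N6 bears the former H5, the varied group and an isopropyl group, whose central carbon is C1 with H4 attached.

No structure is optimised anew for the other kind of energy: geometries and harmonic frequencies are those of B3LYP-D3(BJ)/def2-SVP; at 1.0 kcal/mol or less a gap counts as too close to call; the numbers compared are barriers at B3LYP-D3(BJ)/def2-SVP in the gas phase; both members' barriers are counted from the separated molecules; the free energies are for 298.15 K, each molecule taken as an ideal gas at 1 atm; two freely moving molecules have become one body at the saddle point, which trades translation and rotation for vibration, and the free energy counts this trade where the electronic energy does not.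

The (methoxycarbonyl)methyl member comes to a barrier of 16.3 kcal/mol in electronic energy, the pentafluorophenyl member to one of 23.5 kcal/mol, a gap of 7.2 kcal/mol with the (methoxycarbonyl)methyl member as the lower.

For the (methoxycarbonyl)methyl member the barrier in free energy is 29.6 kcal/mol, for the pentafluorophenyl member it is 34.4 kcal/mol, a gap of 4.8 kcal/mol with the (methoxycarbonyl)methyl member as the lower.

The change from electronic energy to free energy moves the (methoxycarbonyl)methyl member's barrier by +13.3 kcal/mol and the pentafluorophenyl member's by +10.9 kcal/mol; the pentafluorophenyl member's barrier less the (methoxycarbonyl)methyl member's makes a gap of +7.2 kcal/mol before the change and of +4.8 kcal/mol after, a move of 2.4 kcal/mol.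

Taking the counted pairs of the class together, 192 pairs of 189 reactions, a barrier's move has a median size of 10.4 kcal/mol, a gap's move one of 0.4 kcal/mol, and eight of ten gaps move by no more than 1.0 kcal/mol; of the 103 pairs whose gap is called in electronic energy, the order in free energy is the same in 88, the reverse in none and too close to call in 15; this pair is among those counted.

With a further pair of the class in view, what the gap is in electronic energy serves as the estimate in free energy, and eight of ten stay within 1.0 kcal/mol of that; a single barrier is another matter: its median move, 10.4 kcal/mol, is at least twice the gap's, 0.4 kcal/mol; how true the harmonic treatment is lies outside these numbers.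

With 2.4 kcal/mol, the move of this pair's gap lies beyond the allowance of 1.0 kcal/mol; and the order stands: the lower barrier is the (methoxycarbonyl)methyl member's in electronic energy and in free energy.

How often such an estimate holds was counted on some computed cases of the class; for further cases it may hold less often.

The electronic barriers are better taken from ωB97M-V/def2-TZVP, which on the same geometries gives 28.8 kcal/mol for the (methoxycarbonyl)methyl member and 34.8 kcal/mol for the pentafluorophenyl member.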